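Question: for the step `C[C:2]1(C)[O:7][CH:6]=[C:8]1c1cccc(C#N)c1>>C[C:2](C)=[C:8](c1cccc(C#N)c1)[CH:6]=[O:7]`, which bonds have to change, and how high is the barrier at each of three levels of theory?

The bond that has to break is O7-C2; as drawn, no new bond forms between atoms that were apart. Around that break, the drawing demands more: C8-C2 rises to a double bond, O7-C6 rises to a double bond, and C6-C8 drops to a single bond. The reactant holds a four-membered ring of O7, C6, C8 and C2, with two methyl groups on C2 and the cyanophenyl group on C8. The product holds no such ring: C2 carries its two methyl groups and is doubly bonded to C8, C8 still bears the cyanophenyl group, and C6 and O7 make up an aldehyde group. The step drawn here, read from left to right, is a four-electron ring opening of a 2H-oxete.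

The saddle point and the minima on both sides were optimised at B3LYP-D3(BJ)/def2-SVP, and each of the other two levels is a single point on those geometries. What stands open can be put as three questions. How high is the saddle point above the reactant at each level? What energy separates reactant and product? How far do the numbers differ from level to level?

The setting, unless another is named: electronic energy, B3LYP-D3(BJ)/def2-SVP, the gas phase; a barrier is measured from the reactant at its lowest located minimum. The optimisation level itself gives the step a 24.0 kcal/mol barrier at B3LYP-D3(BJ)/def2-SVP in the gas phase, in electronic energy, above the reactant at its lowest located minimum. The first single point gives a 31.5 kcal/mol barrier at M06-2X/6-31G(d)//B3LYP-D3(BJ)/def2-SVP in the gas phase, in electronic energy, above the reactant at its lowest located minimum. The second single point gives a 30.0 kcal/mol barrier at M06-2X/6-311+G(d,p)//B3LYP-D3(BJ)/def2-SVP in the gas phase, in electronic energy, above the reactant at its lowest located minimum.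

Now the energy between the two ends of the step, taken in the same sequence. The optimisation level gives a reaction energy of -18.6 kcal/mol at B3LYP-D3(BJ)/def2-SVP in the gas phase, in electronic energy, between the reactant and the product, each at its lowest located minimum. The first single point gives a reaction energy of -15.8 kcal/mol at M06-2X/6-31G(d)//B3LYP-D3(BJ)/def2-SVP in the gas phase, in electronic energy, between the reactant and the product, each at its lowest located minimum. The second single point gives a reaction energy of -16.8 kcal/mol at M06-2X/6-311+G(d,p)//B3LYP-D3(BJ)/def2-SVP in the gas phase, in electronic energy, between the reactant and the product, each at its lowest located minimum.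

That leaves the last question, the size of the shift in the barrier at each single point. For the first of them, in electronic energy in the gas phase, the change from B3LYP-D3(BJ)/def2-SVP to M06-2X/6-31G(d)//B3LYP-D3(BJ)/def2-SVP raises the barrier, counted from the reactant at its lowest located minimum, by 7.5 kcal/mol. For the second, in electronic energy in the gas phase, the change from B3LYP-D3(BJ)/def2-SVP to M06-2X/6-311+G(d,p)//B3LYP-D3(BJ)/def2-SVP raises the barrier, counted from the reactant at its lowest located minimum, by 6.0 kcal/mol.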